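A: Start from the drawing: `CS[C@@H]1C[C@@H:4]2[CH:2]=[CH:1][C@H:5]1[C:7](=O)[O:6]2>>O=[C:7]=[O:6].CS[C@@H]1C[CH:4]=[CH:2][CH:1]=[CH:5]1`. C4 carries O6, and C5 carries the carbonyl carbon C7, so a bridge of C7 and O6 spans a six-membered carbon ring.

B: And the neighbours of those two ring carbons?

A: C2 is bonded to C4 and C1 to C5, and C1 and C2 are the two alkene carbons of the ring. Next to C5 stands the ring carbon with the methylthio group. Next to C4 stands the ring methylene, and that methylene is bonded to the methylthio carbon.

B: Which bonds have to change?

A: C5-C7 and C4-O6 break. O6-C7 rises to a double bond, and carbon dioxide leaves. In the ring, C5-C1 and C2-C4 each rise to a double bond, and C1-C2 drops to a single bond. The methylthio carbon and the methylene keep their bonds as drawn.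

A: As drawn, from left to right, this step is a retro-Diels-Alder loss of carbon dioxide from the bicyclic adduct of a 2-pyrone and an alkene.

B: How high is the barrier, what is the reaction energy, and how far do these numbers differ from level to level? Where were the structures found?

A: The saddle point and the minima on both sides were optimised at B3LYP-D3(BJ)/def2-SVP in gas phase, and every other level here is a single point on those geometries. Energies are given in electronic energy at B3LYP-D3(BJ)/def2-SVP in the gas phase, unless something else is named, and a barrier is counted from the reactant at its lowest located minimum. In the calculation, the step has a barrier in electronic energy above the reactant at its lowest located minimum at B3LYP-D3(BJ)/def2-SVP in the gas phase that comes to 30.8 kcal/mol. Its two sides show a reaction energy of -6.0 kcal/mol in electronic energy between the separate, relaxed molecules of the two sides at B3LYP-D3(BJ)/def2-SVP in the gas phase.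

B: Then B3LYP/6-31G(d): what does the single point on those geometries give?

A: This single point gives a barrier in electronic energy above the reactant at its lowest located minimum at B3LYP/6-31G(d)//B3LYP-D3(BJ)/def2-SVP in the gas phase that comes to 31.6 kcal/mol. For the two sides it gives a reaction energy of -9.0 kcal/mol in electronic energy between the separate, relaxed molecules of the two sides at B3LYP/6-31G(d)//B3LYP-D3(BJ)/def2-SVP in the gas phase. In electronic energy in the gas phase, the change from B3LYP-D3(BJ)/def2-SVP to B3LYP/6-31G(d)//B3LYP-D3(BJ)/def2-SVP moves the barrier, counted from the reactant at its lowest located minimum, by 0.8 kcal/mol, which counts as about the same.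

B: Next ωB97X-D/def2-SVP, with the basis set of the optimisation and another functional. How high is the barrier there?

A: Here the step has a barrier in electronic energy above the reactant at its lowest located minimum at ωB97X-D/def2-SVP//B3LYP-D3(BJ)/def2-SVP in the gas phase that comes to 38.0 kcal/mol. The two sides show a reaction energy of -2.4 kcal/mol in electronic energy between the separate, relaxed molecules of the two sides at ωB97X-D/def2-SVP//B3LYP-D3(BJ)/def2-SVP in the gas phase. In electronic energy in the gas phase, the change from B3LYP-D3(BJ)/def2-SVP to ωB97X-D/def2-SVP//B3LYP-D3(BJ)/def2-SVP raises the barrier, counted from the reactant at its lowest located minimum, by 7.2 kcal/mol.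

B: And ωB97X-D/def2-TZVP, which keeps that functional and takes the other basis set?

A: That single point gives a barrier in electronic energy above the reactant at its lowest located minimum at ωB97X-D/def2-TZVP//B3LYP-D3(BJ)/def2-SVP in the gas phase that comes to 36.0 kcal/mol. For the two sides it gives a reaction energy of -7.6 kcal/mol in electronic energy between the separate, relaxed molecules of the two sides at ωB97X-D/def2-TZVP//B3LYP-D3(BJ)/def2-SVP in the gas phase. In electronic energy in the gas phase, the change from B3LYP-D3(BJ)/def2-SVP to ωB97X-D/def2-TZVP//B3LYP-D3(BJ)/def2-SVP raises the barrier, counted from the reactant at its lowest located minimum, by 5.2 kcal/mol.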